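Exam question: for the step `CC(=O)/[CH:7]=[N+:8](/C)[CH2-:9].COC(=O)[CH:6]=[CH2:4]>>COC(=O)[C@@H:6]1[C@@H:7](C(C)=O)[N:8](C)[CH2:9][CH2:4]1`, which bonds change, how high is the barrier, and in what order do the new bonds take shape?

Two bonds have to be made, C7-C6 and C9-C4, and C6-C4 and C7-N8 each drop to a single bond. The ylide `CC(=O)/[CH:7]=[N+:8](/C)[CH2-:9]` carries an acetyl group on C7 and a methyl group on N8, with the formal positive charge on N8 and the formal negative charge on C9, a methylene end. The alkene `COC(=O)[CH:6]=[CH2:4]` carries the ester group on C6, and C4 is its unsubstituted methylene end. So the methylene end C9 is joined to the methylene end C4, and C7, which bears the acetyl group, is joined to C6, which bears the ester group. The product `COC(=O)[C@H:6]1[CH2:4][CH2:9][N:8](C)[C@@H:7]1C(C)=O` contains a five-membered ring of four carbons and one nitrogen. In its drawing, C6 and C7 are both stereocentres.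

The step drawn here, read from left to right, is a 1,3-dipolar cycloaddition of an azomethine ylide to an alkene.

The path followed here runs through the endo transition state, with the methoxycarbonyl group as the reference group. Two pairs of atoms carry the account, C9 with C4 and C7 with C6. Unless something else is named, an energy here is an electronic energy at B3LYP-D3(BJ)/def2-SVP in the gas phase and a barrier is counted from the complex of the two partners. The bond orders are of Wiberg's kind, in the IAO basis and the charges are IAO charges.

Where does the transition state lie? The transition state is reached at 25% of the stretch of the path in which the bonds change. How high is the barrier there? The calculation gives a barrier of 2.9 kcal/mol in electronic energy above the complex of the two partners at B3LYP-D3(BJ)/def2-SVP in the gas phase. Beside it stands a barrier of 5.1 kcal/mol in electronic energy above the complex of the two partners at ωB97M-V/def2-TZVP//B3LYP-D3(BJ)/def2-SVP in the gas phase. How far have the bond changes come at the transition state? Judged by how far the bond changes have come at the transition state, 22% on average (under 40% early, over 60% late), the transition state is early; the per cent of the stretch says where it lies on the way, which is another measure.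

For the pairs C9 with C4 and C7 with C6, 25% into the stretch of the path in which the bonds change, the electronic energy at B3LYP-D3(BJ)/def2-SVP in the gas phase stands at 2.9 kcal/mol above the complex of the two partners; C7-C6 is 2.65 Å long (bond order 0.14), C9-C4 is 2.22 Å long (0.35). Which of the bonds C7-C6 and C9-C4 has come further at the transition state? At the transition state, C7-C6 is less advanced than C9-C4. Do C7-C6 and C9-C4 change together or one after the other? Along the path C7-C6 lags behind C9-C4. Along the path the bonds change in one stage. At what point of the stretch does each of them reach the middle of its change? C9-C4 has made half of its change by 35% of the stretch of the path in which the bonds change, and C7-C6 has made half of its change by 70% of that stretch.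

Turning to C7 and C6, 76% into the stretch of the path in which the bonds change, the electronic energy at B3LYP-D3(BJ)/def2-SVP in the gas phase stands at 16.7 kcal/mol below the complex of the two partners; C7-C6 is 2.11 Å long (bond order 0.54), C9-C4 is 1.58 Å long (0.94). From the point at 76% of that stretch the energy has 18.2 kcal/mol yet to fall to the minimum at the product end of the path. The computed step has a -34.9 kcal/mol reaction energy in electronic energy between the minima at the two ends of the path at B3LYP-D3(BJ)/def2-SVP in the gas phase. B3LYP-D3(BJ)/def2-SVP puts this step's reaction energy too high: on the same geometries ωB97M-V/def2-TZVP gives -44.2 kcal/mol.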